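Student: I have this step: `COC(=O)C[N+:3](=[CH2:4])[O-:8].N#CC[C:5]#[CH:9]>>COC(=O)C[N:3]1[CH2:4][CH:9]=[C:5](CC#N)[O:8]1`. As drawn, from left to right, this step is a 1,3-dipolar cycloaddition of a nitrone to an alkyne. Which bonds have to be made and broken here?

Tutor: Two bonds have to be made, C4-C9 and O8-C5, and none is cut outright. C4-N3 drops to a single bond. C9-C5, a triple bond in the alkyne, is a double bond in the product. Now the molecules themselves. On the left stand two of them. The nitrone `[CH2:4]=[N+:3]([O-:8])CC(=O)OC` has a formal positive charge on N3 and a formal negative charge on O8, and its double bond runs from N3 to C4, a methylene end with two hydrogens. N3 also carries a methylene arm that leads to a methyl ester. The alkyne `[CH:9]#[C:5]CC#N` is terminal: C9 bears one hydrogen, and C5 bears a methylene arm that ends in a cyano group. On the right stands one molecule, `COC(=O)C[N:3]1[CH2:4][CH:9]=[C:5](CC#N)[O:8]1`, and it carries no formal charges. It has a five-membered ring of N3, C4, C9, C5 and O8. The ring double bond has O8 and the cyano-bearing arm on C5, and a hydrogen and C4 on C9.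

Electronic energies in the gas phase are used throughout; one set of geometries, optimised at B3LYP-D3(BJ)/def2-SVP, serves both levels; reaction energies are differences between the separate, relaxed molecules of the two sides. From M06-2X/def2-TZVP to ωB97M-V/def2-TZVP this step's reaction energy goes from -55.5 kcal/mol to -57.6 kcal/mol, a shift of -2.1 kcal/mol. Among the 416 steps counted for this class, the median shift is -2.8 kcal/mol, with eight of ten between -3.7 kcal/mol and -1.9 kcal/mol; this step, one of those counted, lies inside that span. On a further step of the class, the reaction energy at ωB97M-V/def2-TZVP is estimated as the one at M06-2X/def2-TZVP less 2.8 kcal/mol; the margin is 0.9 kcal/mol, as far as that span reaches from the median; such a margin covers the move from one level to the other and says nothing of the error left at the second. This step by the rule: -55.5 kcal/mol less 2.8 kcal/mol comes to -58.3 kcal/mol; at ωB97M-V/def2-TZVP the calculation gives -57.6 kcal/mol; the difference, 0.7 kcal/mol, is inside the margin.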